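I have one step in front of me: `CC(=C[C@@H]1[C@H]([C@H]([OH:8])c2c1c(C)ccc2C)C(C)(C)O)C.[n+:7]1([C:9](=O)C)ccc(cc1)N(C)C.[O-:3]C(=O)C(C)C>>CC(C)([C@@H]1[C@H](c2c(C)ccc(c2[C@H]1[O:8][C:9](C)=O)C)C=C(C)C)O.[OH:3]C(=O)C(C)C.c1c(N(C)C)cc[n:7]c1`. In kind, the step is an acyl transfer from an acyl pyridinium ion to an alcohol, with a carboxylate taking the proton.

The forecaster thought that the acetyl dimethylaminopyridinium should be a very strong electrophile. It reasoned that the isobutyrate should be a strong base in the gas phase. The forecaster concluded that the intrinsic demand of the step would be small.

I pause and read the drawing for myself. In the substrate, O8 carries H8. In the acetyl dimethylaminopyridinium, C9 is bonded to N7. In the isobutyrate, O3 bears the negative charge. Between the drawn sides, O8-C9 and H8-O3 form, while C9-N7 and O8-H8 break. The substrate holds a five-membered ring fused to a benzene ring.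

Back to the forecaster. It argued that the main costs would be orientational. The forecaster expected the reactants to need partial reorganisation for O8 to reach C9. It judged that the neighbouring carbon with its tertiary carbinol group would add to the cost, and that the flanking aromatic methyl group would add to it too.

Now the bonds. The forecaster expected the carboxylate to pull the proton substantially as O8 comes in. It reasoned that O8 would grow increasingly alkoxide-like. It concluded that this character would make the attack easy, and that the new carbon-oxygen bond should be clearly longer than a finished bond. The forecaster expected O8-H8 to be clearly stretched, with H8 moving toward O3.

I turn to the calculation. Coordinates and energies were computed with the neural network potential OrbMol v2. The potential approximates ωB97M-V with def2-TZVPD. A small network trained on like steps at the potential's target DFT level corrected the electronic energies. Next, energies are gas-phase electronic energy, counted from the path's first minimum; at the start of the path the molecules form one complex. This step carries a -11.4 kcal/mol reaction energy, from one end of the path to the other, the products staying together as one complex. The climb comes out as a barrier of 14.1 kcal/mol. The blind forecast of 10.0 kcal/mol for the barrier came out 4.1 kcal/mol too low. One conformer and arrangement of the partners was followed, and a lower one is not ruled out.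

Now the geometry. GFN2-xTB provided the Wiberg bond orders. I begin with the new bond between oxygen and carbon. I note an O8-C9 separation of 1.36 Å at the product end of the path. Beside it I put O8-C9 measuring 1.83 Å in the transition state. The guess of 1.80 Å for O8-C9 turned out 0.03 Å too short. I add an O8-C9 bond order of 0.44.

Next comes the leaving nitrogen. C9-N7 breaks. I note a C9-N7 separation of 1.46 Å at the path's start. Beside it stand C9-N7 measuring 1.56 Å at the saddle point and a C9-N7 bond order of 0.77.

Then the proton on its new oxygen. H8-O3 forms. I note H8-O3 of length 0.99 Å in the path's last minimum. Beside it stand H8-O3 measuring 1.13 Å at the transition state and an H8-O3 bond order of 0.53.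

One bond remains. O8-H8 breaks. I note an O8-H8 length of 0.99 Å at the start of the path. I add an O8-H8 bond order of 0.29 at the transition state. Next to them stands O8-H8 measuring 1.29 Å at the transition state. The guess of 1.20 Å for O8-H8 proved 0.09 Å too short. Zero-point energy is left out of the electronic energies, and a hydrogen moves in this step. A hydrogen bond that is not drawn joins a hydroxyl hydrogen that stays on its atom to an oxygen (two bonds from O3) at all three points. At the end of this path the pyridine has left the carbon; a shallow tetrahedral adduct on the way is not ruled out at the reference level.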